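Two chlorine atoms sit on the divalent carbon of one molecule, and a methylene group carrying an isopropoxy group sits next to the triple bond of the other, in the reaction as drawn: `[Cl:3][C:4][Cl:7].CC(C)OC[C:5]#[CH:8]>>CC(C)OC[C:5]1=[CH:8][C@:4]1([Cl:3])[Cl:7]`. As drawn, from left to right, this step is an addition of a singlet carbene to an alkyne (a cyclopropene forms).

The carbene `[Cl:3][C:4][Cl:7]` is dichlorocarbene: a carbon atom, C4, bonded to Cl3 and Cl7 and to nothing else, with no formal charge. The alkyne `[CH:8]#[C:5]COC(C)C` has its triple bond between C5 and C8, at the end of the chain. C8 carries one hydrogen atom. C5 carries the methylene group, whose carbon is bonded to the ether oxygen, and that oxygen bears the isopropyl group, a carbon with two methyl groups and one hydrogen atom. The ether oxygen is therefore two bonds removed from C5, and neither alkyne carbon bears a heteroatom directly.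

Two bonds form in this step, C4-C8 and C4-C5, and both end at the carbene carbon. C8-C5, a triple bond in the alkyne, is a double bond in the product. The drawn structures show no hydrogen shift and no departing atom: every atom of the two reactants is present in the product, and the isopropoxy group and its methylene link carry no drawn bond change. The product `CC(C)OC[C:5]1=[CH:8][C:4]1([Cl:3])[Cl:7]` has as its new feature a three-membered ring of C4, C5 and C8, in which C4 bears both chlorine atoms, C5 the methylene group and C8 its hydrogen atom.

On geometries from B3LYP-D3(BJ)/def2-SVP throughout: electronic energies in the gas phase, with barriers from the complex of the two partners. At B3LYP-D3(BJ)/def2-SVP the saddle point lies 2.1 kcal/mol below the separated molecules and above the complex to which they first bind, 6.2 kcal/mol below them: the barriers here count from that complex. Keep basis-set superposition in mind: with a double-zeta basis, partners that sit close use each other's basis functions, so the complex and the saddle point both come out a few kcal/mol too low relative to the separated molecules. 4.1 kcal/mol at B3LYP-D3(BJ)/def2-SVP, 4.9 kcal/mol at B3LYP-D3(BJ)/def2-TZVP: this step's barrier moves by +0.8 kcal/mol between the two. Eight of ten of the 111 steps of its class computed alike show a move between 0.0 kcal/mol and +1.1 kcal/mol, with a median of +0.6 kcal/mol: this step lies inside that span. In eight of ten or more of these steps the class's median, added to the barrier at B3LYP-D3(BJ)/def2-SVP, gave the barrier at B3LYP-D3(BJ)/def2-TZVP to within 0.6 kcal/mol: on a next step of the class computed alike allow for that much. On this step itself 4.1 kcal/mol with the median added gives 4.7 kcal/mol, 0.2 kcal/mol from the 4.9 kcal/mol at B3LYP-D3(BJ)/def2-TZVP: within that allowance; without the median added the miss is 0.8 kcal/mol; this step is one of the 111 steps counted.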